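`Cc1nc(C(=O)NCC(N)=O)[cH:10][c:1](-[c:6]2[cH:3]cc(Cl)c[c:4]2[Cl:7])[c:2]1[CH2:8]N`

The groups beside the C1-C6 bond come first in this case, where a pyridine ring, with a methyl group on the carbon past C2, carries a dichlorophenyl ring at C1: `Cc1nc(C(=O)NCC(N)=O)[cH:10][c:1](-[c:6]2[cH:3]cc(Cl)c[c:4]2[Cl:7])[c:2]1[CH2:8]N`. Next to the axis, C10 bears a hydrogen, C2 bears a methylene carbon, C3 bears a hydrogen and C4 bears a chlorine. The methylene carbon carries an amino group, and the moving part is the bond C1-C6 itself. What happens here is the passage of two joined aromatic rings through one plane. Going through the plane brings C2 past C3 and C10 past C4. A second flat form, C2 beside C4, was left out.

Working from the drawing alone, the forecaster reasoned that the large groups on C2 and C4 sit on opposite sides in this passage and never meet each other, which makes it the easier route. It still counted a substituent-against-hydrogen clash at each end of the bond, the aminomethyl group against H3 and the chlorine against H10, both arriving at once. It judged that the ring methyl beside C2 buttresses the aminomethyl group, adding strain by keeping that group from bending away freely. Against this it set some relief, as the aminomethyl group can turn its hydrogens or amino group out of the plane, and the central bond can stretch while both rings bow. It gave little credit to regained overlap, reasoning that the loss of conjugation at the perpendicular minimum is small. On these grounds it settled on a barrier of moderate height, the sum of the clashes less the part relieved. For the start it took the rings to lie close to perpendicular under their ortho substituents, with a weak attraction between the amino group and the chlorine or the ring face tilting them a little.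

Barriers are gas-phase electronic energies above the starting form; a free energy is named as such. The numbers come from OrbMol v2, a neural network potential that learned from ωB97M-V/def2-TZVPD calculations; only one starting conformer was followed. The calculation puts this passage at an 18.9 kcal/mol barrier in electronic energy, and the same saddle point stands at 20.8 kcal/mol as a free energy of activation (298 K, low modes after Grimme). 0.9 kcal/mol in electronic energy parts the two ends, which count as level. In free energy the end lies at 0.8 kcal/mol against the start. The twist about C1-C6 reads 7° at the saddle point, against about 70° before the turn and about 80° after the turn. The torsion C2-C1-C6-C4 is 173° at the saddle point. At the saddle point H8···H3 is down to 1.82 Å. At the saddle point H10···Cl7 is down to 2.24 Å. C1-C6 moves from 1.49 Å through 1.51 Å at the saddle point to 1.49 Å. The angle C10-C1-C6 reads 119° at the saddle point, against 119° before the turn and 120° after the turn.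

Set against the forecast, the guess for the barrier, 16.5 kcal/mol, lay 2.4 kcal/mol too low. On the geometry, the guess for the twist at the start, 82°, lay about 12° too wide.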